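I start with the drawing: `C[C:2](=[CH2:9])[C-:8](F)[N+:4](C)=[CH2:6]>>C[C:2]1=[C:8](F)[N:4](C)[CH2:6][CH2:9]1`

C8 is the centre of the chain. It carries a fluorine atom and the formal negative charge. On one side of it stands N4, on the other C2. N4 carries a methyl group and the formal positive charge, and a double bond ties it to the methylene end C6. C2 carries a methyl group too, and a double bond ties it to the methylene end C9. So the open chain runs C9, C2, C8, N4, C6, with a methylene group at each end.

On the right the charges are gone. C6 and C9 are joined. The product holds a five-membered ring. Reading the right side atom by atom, C2 is bonded to C8, C8 to N4, N4 to C6, C6 to C9 and C9 back to C2. One bond forms, C6-C9, and nothing is drawn as breaking. The double bonds have moved too. C8-C2 rises to a double bond. N4-C6 drops to a single bond. C2-C9 drops to a single bond. The fluorine stays on C8 and the methyl groups stay on C2 and N4.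

As drawn, from left to right, this step is a 1,5-electrocyclisation of a C-vinyl azomethine ylide.

Now I fix my terms. The level is B3LYP-D3(BJ)/def2-SVP in the gas phase, the energies are given in electronic energy and a barrier is counted from the minimum at the reactant end of the path, unless something else is named. The bond orders are of Wiberg's kind, in the IAO basis.

The path runs in one stage. I take the new bond as my gauge and keep my eye on C6 and C9. Once 25% of the stretch of the path in which the bonds change lies behind, the electronic energy at B3LYP-D3(BJ)/def2-SVP in the gas phase has come to 6.6 kcal/mol above the minimum at the reactant end of the path; C6-C9 measures 2.61 Å (bond order 0.35).

Where does the transition state lie? The transition state comes at 32% of the stretch of the path in which the bonds change. How high is it? The calculation finds a barrier that comes to 6.9 kcal/mol in electronic energy above the minimum at the reactant end of the path at B3LYP-D3(BJ)/def2-SVP in the gas phase. Beside it I set a barrier that comes to 5.9 kcal/mol in electronic energy above the minimum at the reactant end of the path at ωB97M-V/def2-TZVP//B3LYP-D3(BJ)/def2-SVP in the gas phase.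

How far has C6-C9 come at that saddle point? Early or late is judged here by the bond order: the forming bond has come 29% of its way at the transition state (early under 40%, late over 60%), which makes it early; the place on the way, in per cent of the stretch, is a second measure. At what point of the stretch is C6-C9 midway in its change? C6-C9 reaches half of its change at 49% of the stretch of the path in which the bonds change.

I look at C6 and C9 again. Once 50% of the stretch of the path in which the bonds change lies behind, the electronic energy at B3LYP-D3(BJ)/def2-SVP in the gas phase has come to 4.3 kcal/mol above the minimum at the reactant end of the path; C6-C9 measures 2.31 Å (bond order 0.60). The path goes on beyond the point at 50% of that stretch: the energy there is still 49.2 kcal/mol above the minimum at the product end of the path. For the whole step I note a reaction energy of -44.9 kcal/mol in electronic energy between the minima at the two ends of the path at B3LYP-D3(BJ)/def2-SVP in the gas phase.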